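Question: for the rearrangement `CO[C@H:1]([CH:7]=[CH2:8])[O:5][C:9](N(C)C)=[CH2:6]>>CO/[CH:1]=[CH:7]\[CH2:8][CH2:6][C:9](N(C)C)=[O:5]`, say which bonds change, how they follow one another along the path, where the transition state lies and what the climb costs.

Start with the groups on the reacting atoms in `CO[C@H:1]([CH:7]=[CH2:8])[O:5][C:9](N(C)C)=[CH2:6]`. C1 carries a methoxy group, the oxygen O5 and the vinyl unit made of C7 and C8. O5 links C1 to C9, and C9 carries a dimethylamino group and the terminal methylene C6. The six atoms C6, C9, O5, C1, C7 and C8 make one unbroken chain, so its two ends can meet. C6-C8 forms and O5-C1 breaks. C9-O5 rises to a double bond, and C1-C7 rises to a double bond. C6-C9 drops to a single bond, and C7-C8 drops to a single bond. The product `CO/[CH:1]=[CH:7]\[CH2:8][CH2:6][C:9](N(C)C)=[O:5]` is then an amide with an enol ether at the other end of its chain. At the transition state the reacting atoms form a ring of six atoms, in the boat shape.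

What would one expect from the structures alone? The forecaster reasoned that the dimethylamino group would push electron density toward C6 and steady the positive character growing at C9. It thought that the methoxy group on C1 would support cation character there as the bond to O5 stretches. The forecaster concluded that O5-C1 would change before C6-C8. The forecaster judged that the amide carbonyl and the enol ether should make the step strongly exothermic, so that the transition state should be early. It reasoned that the boat shape would add some cost, while the two donor groups should keep the barrier moderate. The forecaster pictured a single event with no intermediate, that is, a path in one stage.

Now follow the path. Two conventions come in at this point: the bond orders are of Wiberg's kind, in the IAO basis, and unless something else is named, an energy here is an electronic energy at B3LYP-D3(BJ)/def2-SVP in the gas phase, and a barrier is counted from the minimum at the reactant end of the path. Look at the two ends of the chain and at the bond between oxygen and C1 near the start: 2% into the stretch of the path in which the bonds change, the electronic energy at B3LYP-D3(BJ)/def2-SVP in the gas phase stands at 7.4 kcal/mol above the minimum at the reactant end of the path; C6-C8 is 2.89 Å long (bond order 0.03), O5-C1 is 1.51 Å long (0.83). The next thing to locate is the top of the profile, and the transition state comes at 36% of the stretch of the path in which the bonds change. There, at the transition state, O5-C1 is further along than C6-C8. Each bond has its own midpoint of change: O5-C1 is half changed at 30% of the stretch of the path in which the bonds change, whereas C6-C8 is half changed at 58% of that stretch. Concerning the sequence, the blind forecast that O5-C1 would change before C6-C8 along the path holds: along the path O5-C1 changes before C6-C8. On the place of the saddle point, the forecast that the transition state would be early does not hold: judged by how far the bond changes have come, the transition state is central. Then look at the same pair of atom contacts at the product end of the stretch: 96% into the stretch of the path in which the bonds change, the electronic energy at B3LYP-D3(BJ)/def2-SVP in the gas phase stands at 15.9 kcal/mol below the minimum at the reactant end of the path; C6-C8 is 1.74 Å long (bond order 0.90), O5-C1 is 2.45 Å long (0.03). The blind forecast that the path would run in one stage holds: the path has a single stage.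

How high is the climb? The path's own profile has a barrier of 17.3 kcal/mol in electronic energy above the minimum at the reactant end of the path at B3LYP-D3(BJ)/def2-SVP in the gas phase. A single-point energy on the same geometries yields a barrier of 23.6 kcal/mol in electronic energy above the minimum at the reactant end of the path at ωB97M-V/def2-TZVP//B3LYP-D3(BJ)/def2-SVP in the gas phase. As to the height, the blind forecast of 27.0 kcal/mol for the barrier in electronic energy above the minimum at the reactant end of the path at B3LYP-D3(BJ)/def2-SVP in the gas phase was 9.7 kcal/mol too high.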